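Notes to self on the hydrogen swap. Read the drawing: `C1COC([CH2:6][OH:7])O1.FC[CH:4]=[O:1]>>C1COC([CH:6]=[O:7])O1.FC[CH2:4][OH:1]`. The drawn ring on the left is five-membered, with two oxygens in it. C6 hangs on the ring carbon between those two oxygens, and it carries O7, which bears H7, plus H6. C4 is the aldehyde carbon, double-bonded to O1, and its neighbour is a methylene carbon bearing fluorine.

The step drawn here, read from left to right, is an uncatalysed transfer of two hydrogens from an alcohol to a carbonyl group.

Bonds as drawn: H6-C4 and H7-O1 form, H6-C6 and O7-H7 break, C6-O7 rises to a double bond and C4-O1 drops to a single bond.

From the structures alone, what should happen? The forecaster pictured H6 moving as a hydride and H7 moving as a proton. It reasoned that C6, H6, C4, O1, H7 and O7 would form a cyclic arrangement, so the two transfers should be coupled in a single concerted passage with no shoulder. The forecaster reasoned that an alcohol and an aldehyde going over to an aldehyde and an alcohol would be close to thermoneutral, so the transition state should lie in the middle of the path. The forecaster argued that moving H6 would be the hard part and would set the barrier, since a hydride would have to bridge two carbons with poor overlap. The fluoromethyl group next to C4 should make that carbon readier to take the hydride, and the ring next to C6 should do nothing to help it leave. The forecaster expected the proton motion to be comparatively cheap, and it expected H7-O1 to form ahead of the loss of O7-H7.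

Convention for these notes: what follows is electronic energy at B3LYP-D3(BJ)/def2-SVP in the gas phase, with each barrier counted from the complex of the two partners, wherever nothing else is named. The bond orders are of Wiberg's kind, in the IAO basis.

Where does the transition state lie? The transition state is reached at 43% of the stretch of the path in which the bonds change. Now H6 between C6 and C4, and H7 between O7 and O1: 43% into the stretch of the path in which the bonds change, the electronic energy at B3LYP-D3(BJ)/def2-SVP in the gas phase stands at 31.5 kcal/mol above the complex of the two partners; H6-C4 is 1.34 Å long (bond order 0.47), H7-O1 is 1.19 Å long (0.44), H6-C6 is 1.34 Å long (0.46), O7-H7 is 1.20 Å long (0.43).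

How high is that saddle point? The calculation gives a barrier of 37.4 kcal/mol at ωB97M-V/def2-TZVP//B3LYP-D3(BJ)/def2-SVP in the gas phase, in electronic energy, above the complex of the two partners. The path's own figure is a barrier of 31.5 kcal/mol at B3LYP-D3(BJ)/def2-SVP in the gas phase, in electronic energy, above the complex of the two partners. The blind forecast of 34.0 kcal/mol for the barrier in electronic energy above the complex of the two partners at B3LYP-D3(BJ)/def2-SVP in the gas phase proved 2.5 kcal/mol too high.

How far have the bond changes come there? The blind forecast that the transition state would be central holds: judged by how far the bond changes have come at the transition state, 50% on average (under 40% early, over 60% late), the transition state is central; the per cent of the stretch says where it lies on the way, which is another measure. At the transition state, H6-C4, H7-O1, H6-C6 and O7-H7 are about equally far along. On H7 and its two bonds, H7-O1 is half changed at 44% of the stretch of the path in which the bonds change and O7-H7 is half changed at 44% of that stretch. The blind forecast that H7-O1 would change before O7-H7 along the path stays open: the calculation does not settle it. As for the shape of the path, the forecast that the path would run in one stage holds: the path runs in one stage.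

Then read H6-C4 and H7-O1 again, with H6-C6 and O7-H7 beside them: 73% into the stretch of the path in which the bonds change, the electronic energy at B3LYP-D3(BJ)/def2-SVP in the gas phase stands at 18.8 kcal/mol above the complex of the two partners; H6-C4 is 1.11 Å long (bond order 0.83), H7-O1 is 0.98 Å long (0.74), H6-C6 is 1.72 Å long (0.10), O7-H7 is 1.56 Å long (0.13).

From the point at 73% of that stretch the energy has 15.4 kcal/mol yet to fall to the minimum at the product end of the path. The step carries a 3.4 kcal/mol reaction energy at B3LYP-D3(BJ)/def2-SVP in the gas phase, in electronic energy, between the minima at the two ends of the path.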